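The methoxy member is `COC(=O)[N-:8][N+:4](C)=[CH2:7].Br[C:3]#[CH:9]>>COC(=O)[N:8]1[N:4](C)[CH2:7][C:3](Br)=[CH:9]1` and the ethyl member is `CCC(=O)[N-:8][N+:4](C)=[CH2:7].Br[C:3]#[CH:9]>>CCC(=O)[N:8]1[N:4](C)[CH2:7][C:3](Br)=[CH:9]1`. The pair shown is made of two reactions of a single class: from left to right as drawn, a 1,3-dipolar cycloaddition of an azomethine imine to an alkyne each time.

Both members start from the same alkyne, with bromine on C3 and hydrogen on C9, and both azomethine imines have the same working end. There, a methylene carbon, C7, is double-bonded to N4, which carries a methyl group and the formal positive charge. N4 is bonded to N8, which carries the formal negative charge and an acyl group. The left-hand side of each reaction is these two molecules; the right-hand side is a single molecule with a five-membered ring, running N8, N4, C7, C3, C9. Two new bonds make that ring: C7-C3 and N8-C9. No link between two atoms is cut. C7-N4 drops to a single bond, C3-C9 drops to a double bond, and the formal charges on N4 and N8 are gone. The one group that differs sits on the carbonyl carbon of the acyl group: a methoxy group in the methoxy member, an ethyl group in the ethyl member. On both sides that carbonyl carbon is bonded to N8, so the group is one atom away from a reacting atom and, on the right, outside the ring.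

Neither the kind of energy nor the level changes: each number is an electronic reaction energy at B3LYP-D3(BJ)/def2-SVP; a difference of 1.0 kcal/mol or less is too close to call; above that, the lower reaction energy is the more negative or less positive one; for both members the reaction energy is taken between the separate, relaxed molecules of the two sides, right-hand side less left-hand side; the same structures, those optimised in the gas phase, are used in both media. The reaction energies in the gas phase are -73.4 kcal/mol (the methoxy member) and -69.4 kcal/mol (the ethyl member); the methoxy member's reaction energy is the lower of the two, by 4.0 kcal/mol. In a conductor-like polarizable continuum model of acetonitrile, -68.0 kcal/mol is computed as the reaction energy of the methoxy member, -65.7 kcal/mol as that of the ethyl member: a difference of 2.3 kcal/mol, and the methoxy member lies lower. The difference, the ethyl member's reaction energy less the methoxy member's, is what a formal exchange would cost or give: the ethyl member's reaction forwards together with the methoxy member's backwards. Between the gas phase and the conductor-like model of acetonitrile the shifts in reaction energy are +5.4 kcal/mol for the methoxy member, +3.7 kcal/mol for the ethyl member; the difference reads +4.0 kcal/mol in the gas phase and +2.3 kcal/mol in the conductor-like model of acetonitrile and so changes by 1.7 kcal/mol. For this class the count runs over 79 pairs, which draw on 92 reactions: a reaction energy shifts by 5.1 kcal/mol in the median, a difference by 0.7 kcal/mol (sizes only); eight in ten differences change by 1.6 kcal/mol at most; of 55 pairs with a lower member in the gas phase, that member is still the lower in the conductor-like model of acetonitrile in 52, the other one in none, and the call is too close in 3; this pair was itself counted. On a further pair from this class, the difference in the conductor-like model of acetonitrile can be put equal to the one in the gas phase, a rule that is off by 1.6 kcal/mol or less eight times out of ten; of the 55 ranked pairs the ranking survives in 52; for a single reaction energy the median shift is 5.1 kcal/mol, two times the difference's 0.7 kcal/mol or more; agreement between the two settings is counted; the accuracy of the continuum model is a separate matter. In this pair the difference changes by 1.7 kcal/mol, outside the rule's 1.6 kcal/mol; and the methoxy member keeps the lower reaction energy from the gas phase to the conductor-like model of acetonitrile.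

How often such an estimate holds was counted on some computed cases of the class; for further cases it may hold less often.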